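`c1ccc([C:5]#[N+:2][CH2-:3])cc1.c1cc([C:4]#[CH:8])co1`

Bonds to make: C5-C4 and C3-C8. That is two new bonds, and the drawing has no bond breaking outright. Note to self: read everything off the labels in `c1ccc([C:5]#[N+:2][CH2-:3])cc1.c1cc([C:4]#[CH:8])co1>>c1ccc([C:5]2=[N:2][CH2:3][CH:8]=[C:4]2c2ccoc2)cc1`. As drawn, from left to right, this step is a 1,3-dipolar cycloaddition of a nitrile ylide to an alkyne.

Take one partner, `[CH2-:3][N+:2]#[C:5]c1ccccc1`. C5 carries the phenyl ring and is drawn triply bonded to N2. N2 has the formal plus charge. It is also bonded to C3, the methylene end, which has the formal minus charge. So the chain runs C5, N2, C3, and its two ends, C5 and C3, are the atoms that each get a new bond. The other partner, `[CH:8]#[C:4]c1ccoc1`, is the alkyne. C4 carries the furan ring, attached at the ring's third position, and C8 is the terminal carbon with its one hydrogen. C4-C8 is drawn triple here and double in `C1=C(c2ccoc2)C(c2ccccc2)=NC1`, where C5-N2 has also dropped from triple to double.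

That structure holds a five-membered ring with one nitrogen. Walking round it: C5, N2, C3, C8, C4, and back to C5. C8 keeps its hydrogen, C3 is still a methylene carbon, and the phenyl ring and the furan ring stand on neighbouring ring carbons, C5 and C4.

Conventions go here. From now on, barriers are counted from the complex of the two partners; unless something else is named they are given in electronic energy, in the gas phase, at B3LYP-D3(BJ)/def2-SVP. Also, by bond order is meant the Wiberg bond order in the IAO basis.

Where on the path does the transition state lie? The transition state comes at 27% of the stretch of the path in which the bonds change. Look at the atoms C5 and C4, and C3 and C8, at that point. 27% into the stretch of the path in which the bonds change, the electronic energy at B3LYP-D3(BJ)/def2-SVP in the gas phase stands at 12.3 kcal/mol above the complex of the two partners; C5-C4 is 2.52 Å long (bond order 0.17), C3-C8 is 2.42 Å long (0.23).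

How high is that saddle point? The calculation finds a barrier in electronic energy above the complex of the two partners at B3LYP-D3(BJ)/def2-SVP in the gas phase that comes to 12.3 kcal/mol. Beside it stands a barrier in electronic energy above the complex of the two partners at ωB97M-V/def2-TZVP//B3LYP-D3(BJ)/def2-SVP in the gas phase that comes to 13.6 kcal/mol.

How far have the bond changes come at the transition state? Judged by how far the bond changes have come at the transition state, 19% on average (under 40% early, over 60% late), the transition state is early; the per cent of the stretch says where it lies on the way, which is another measure. The path has a single stage.

Then back to the same four atoms, C5 and C4, C3 and C8. 74% into the stretch of the path in which the bonds change, the electronic energy at B3LYP-D3(BJ)/def2-SVP in the gas phase stands at 32.4 kcal/mol below the complex of the two partners; C5-C4 is 2.02 Å long (bond order 0.73), C3-C8 is 1.71 Å long (0.91). At 74% of that stretch the path is not yet at its end: the energy there lies 50.8 kcal/mol above the minimum at the product end of the path. The step comes with a reaction energy of -83.2 kcal/mol in electronic energy between the minima at the two ends of the path at B3LYP-D3(BJ)/def2-SVP in the gas phase.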